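Which groups sit on the reacting atoms? You can read that off this drawing: `CC(=O)[C:2]#[N+:6][S-:5].C1C[C:3](=[O:4])CCO1>>CC(=O)[C:2]1=[N:6][S:5][O:4][C:3]12CCOCC2`. The step drawn here, read from left to right, is a 1,3-dipolar cycloaddition of a nitrile sulfide to a carbonyl group. This way round is one of two ways in which these two partners could add; calculation alone does not settle which way such partners take in an experiment.

What do you have on the left? Two molecules. One of them, `CC(=O)[C:2]#[N+:6][S-:5]`, holds the three-atom chain C2, N6, S5, with an acetyl group on C2; N6 carries the formal positive charge and S5 the formal negative one. The other, `[O:4]=[C:3]1CCOCC1`, is a six-membered ring with one ring oxygen and a ketone group, where C3 is the carbonyl carbon, O4 is its oxygen, and a methylene group stands on each side of C3.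

And on the right? You have one molecule, `CC(=O)[C:2]1=[N:6][S:5][O:4][C:3]12CCOCC2`. Its atoms carry no formal charges. C2-C3 is a new bond, and S5-O4 is a new bond. They close a five-membered ring of C2, N6, S5, O4 and C3. The product is a spiro compound: C3 belongs to both rings. Which bonds are gone? No pair of bonded atoms comes apart. C3-O4 drops to a single bond, and C2-N6, drawn triple on the left, is drawn double on the right.

All energies are electronic energies in the gas phase; reaction energies are differences between the separate, relaxed molecules of the two sides; both levels are run on one set of geometries, from B3LYP-D3(BJ)/def2-SVP. At B3LYP-D3(BJ)/def2-SVP this step's reaction energy is -20.4 kcal/mol; at B3LYP-D3(BJ)/def2-TZVP it is -19.8 kcal/mol: a shift of +0.6 kcal/mol. In this class, with 63 steps counted, the same change of level shifts the reaction energy by +2.9 kcal/mol in the median, by +2.2 kcal/mol to +3.5 kcal/mol in eight of ten; this step is not among those counted; it lies under that span. Given a further step of the class, the estimate of the reaction energy at B3LYP-D3(BJ)/def2-TZVP is the value at B3LYP-D3(BJ)/def2-SVP plus 2.9 kcal/mol, usually to within 0.7 kcal/mol, as far as that span reaches from the median; the margin is on the shift between the two levels alone, not on how accurate either level is. Applied to this step, the rule turns -20.4 kcal/mol into -17.5 kcal/mol (plus 2.9 kcal/mol), against -19.8 kcal/mol at B3LYP-D3(BJ)/def2-TZVP; the difference, 2.3 kcal/mol, is outside the margin.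

How often such an estimate holds was counted on some computed cases of the class; for further cases it may hold less often.

For steps of this kind the more reliable ωB97M-V/def2-TZVP puts the reaction energy about 11 kcal/mol lower than B3LYP-D3(BJ)/def2-TZVP does, which would make it about -31 kcal/mol for this step.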